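The groups on the reacting atoms can be read off the reaction as drawn, `C[C@H:7](C1CCC1)[OH:8].C/[CH:3]=[N:1]/C>>C[C:7](C1CCC1)=[O:8].C[CH2:3][NH:1]C`. As drawn, from left to right, this step is an uncatalysed transfer of two hydrogens from an alcohol to an imine. The alcohol `C[C@@H:7]([OH:8])C1CCC1` is secondary: C7 carries a methyl group, a cyclobutyl group, the hydroxyl oxygen O8 and the hydrogen H7, and it is a stereocentre as drawn. H8 is bonded to O8. The cyclobutyl group is a four-membered carbon ring, joined to C7 through one ring carbon, and none of its bonds stands among those that change. The imine `C/[CH:3]=[N:1]/C` has a double bond between C3 and N1. C3 carries a methyl group and one hydrogen, while N1 carries a methyl group and no hydrogen. The imine has no ring, and the two methyl groups are its only carbon substituents.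

Two bonds form, H7-C3 and H8-N1. Two bonds break, H7-C7 and O8-H8, and these are the bonds that hold the two transferred hydrogens on the alcohol. H7 thus passes from carbon to carbon, from C7 to C3, and H8 passes from oxygen to nitrogen, from O8 to N1. C7-O8 rises to a double bond, and C3-N1 drops to a single bond. In the ketone `C[C:7](=[O:8])C1CCC1`, C7 bears the methyl group, the cyclobutyl group and O8, and it is no longer a stereocentre. In the secondary amine `C[CH2:3][NH:1]C`, C3 now bears two hydrogens, one of them the former H7, and N1 bears the former H8 between its ethyl and methyl groups.

Barriers from the separated molecules, in electronic energy, in the gas phase, on geometries optimised at B3LYP-D3(BJ)/def2-SVP. At B3LYP-D3(BJ)/def2-SVP this step's barrier is 18.5 kcal/mol, at B3LYP-D3(BJ)/def2-TZVP 23.4 kcal/mol: a move by +4.9 kcal/mol. Over 50 steps of the class, computed alike, that change has a median of +5.7 kcal/mol; its middle eight tenths run from +5.0 kcal/mol to +6.8 kcal/mol: this step lies under the lower end of that span. For a next step of this class computed alike: add the class's median to the barrier at B3LYP-D3(BJ)/def2-SVP and allow for 1.1 kcal/mol: in eight of ten or more of these steps the sum lay that near the barrier at B3LYP-D3(BJ)/def2-TZVP. On this step itself 18.5 kcal/mol with the median added gives 24.2 kcal/mol, 0.8 kcal/mol from the 23.4 kcal/mol at B3LYP-D3(BJ)/def2-TZVP: within that allowance; that allowance is the span's longer side: a step can lie beyond the nearer end of the span and within the allowance; with nothing added the two barriers lie 4.9 kcal/mol apart; this step is itself among the 50 steps counted.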